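Start with the open chain `C/[CH:4]=[CH:2]\[CH:7]=[C:1](/N)O`. C1 carries an amino group and a hydroxyl group and is double-bonded to C7. C7 is joined by a single bond to C2, and C2 is double-bonded to C4, which carries a methyl group. The two ends of this four-carbon chain, C1 and C4, are the atoms that have to meet.

In the product `C[CH:4]1[CH:2]=[CH:7][C:1]1(N)O` they have met. C1-C4 forms, so a four-membered carbon ring closes. C1-C7 drops to a single bond, C7-C2 rises to a double bond, and C2-C4 drops to a single bond. The amino group and the hydroxyl group end up on a ring carbon with four single bonds, next to the ring carbon that holds the methyl group. At the saddle point the reacting atoms form a ring of four atoms.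

The saddle point and the minima on both sides of it were optimised at B3LYP-D3(BJ)/def2-SVP in the gas phase; every other level is an energy evaluation on those same structures. A chemist who quotes a barrier for this ring closure quotes it at some level. How much does the number move when the level changes? Which way does each change go? How high is the climb in each case?

A word on conventions: barriers are counted from the minimum at the reactant end of the path; unless something else is named they are given in electronic energy, in the gas phase, at B3LYP-D3(BJ)/def2-SVP.

The shifts come before the barriers. Taking the same basis set to begin with, set against B3LYP-D3(BJ)/def2-SVP, B3LYP/def2-SVP//B3LYP-D3(BJ)/def2-SVP moves the barrier, counted from the minimum at the reactant end of the path, by 0.7 kcal/mol, which counts as about the same, both in electronic energy in the gas phase. Turning to the next level, set against B3LYP-D3(BJ)/def2-SVP, M06-2X/def2-TZVP//B3LYP-D3(BJ)/def2-SVP raises the barrier, counted from the minimum at the reactant end of the path, by 3.0 kcal/mol, both in electronic energy in the gas phase.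

Now the barriers themselves, one level after another. For this ring closure the calculation gives the whole series: keeping the structures of the saddle point and of the minima on both sides as B3LYP-D3(BJ)/def2-SVP gave them, the barrier in electronic energy above the minimum at the reactant end of the path in the gas phase is 48.0 kcal/mol at B3LYP-D3(BJ)/def2-SVP, 48.7 kcal/mol at B3LYP/def2-SVP, 51.0 kcal/mol at M06-2X/def2-TZVP and 49.0 kcal/mol at ωB97M-V/def2-TZVP.

What about the energy of the closed ring against the open chain? With the geometry's own method the calculation gives a reaction energy of 21.2 kcal/mol in electronic energy between the minima at the two ends of the path at B3LYP-D3(BJ)/def2-SVP in the gas phase. Next comes a reaction energy of 21.2 kcal/mol in electronic energy between the minima at the two ends of the path at B3LYP/def2-SVP//B3LYP-D3(BJ)/def2-SVP in the gas phase. The third entry is a reaction energy of 18.3 kcal/mol in electronic energy between the minima at the two ends of the path at M06-2X/def2-TZVP//B3LYP-D3(BJ)/def2-SVP in the gas phase. The series closes with a reaction energy of 15.7 kcal/mol in electronic energy between the minima at the two ends of the path at ωB97M-V/def2-TZVP//B3LYP-D3(BJ)/def2-SVP in the gas phase.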